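As someone who makes molecules, I start with what the drawing shows. At the reactant end of the path stand two separate molecules, and the step runs `C1CC([C:2]#[N+:1][S-:8])C1.CC(C)(C)[C:7]#[CH:3]>>CC(C)(C)[c:7]1[c:2](C2CCC2)[n:1][s:8][cH:3]1`.

In the nitrile sulfide `[S-:8][N+:1]#[C:2]C1CCC1`, C2 is joined to N1 by a triple bond and N1 is joined to S8, with the formal plus charge on N1 and the formal minus charge on S8. C2 also carries the cyclobutyl group. That group is a four-membered carbon ring. The alkyne `[CH:3]#[C:7]C(C)(C)C` has its triple bond between C7 and C3; C7 carries the tert-butyl group and C3 carries the terminal hydrogen.

The product `CC(C)(C)[c:7]1[cH:3][s:8][n:1][c:2]1C1CCC1` is one molecule with a five-membered ring. Walking round that ring gives C7, C2, N1, S8, C3 and back to C7. Two bonds form: C2-C7 and S8-C3. C2-N1 and C7-C3 stay in place as links of the ring, each drawn as a triple bond on the left and as a ring bond on the right. So the cyclobutyl group ends up on C2, beside the tert-butyl group on C7, and the hydrogen-bearing C3 sits beside S8.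

The step drawn here, read from left to right, is a 1,3-dipolar cycloaddition of a nitrile sulfide to an alkyne.

For the numbers, what follows is electronic energy at B3LYP-D3(BJ)/def2-SVP in the gas phase wherever nothing else is named, with each barrier counted from the complex of the two partners. Also, the bond orders are of Wiberg's kind, in the IAO basis.

Take the two pairs of atoms that the new bonds join, C2 with C7 and S8 with C3. 2% into the stretch of the path in which the bonds change, the electronic energy at B3LYP-D3(BJ)/def2-SVP in the gas phase stands at 13.4 kcal/mol above the complex of the two partners; C2-C7 is 2.75 Å long (bond order 0.06), S8-C3 is 2.86 Å long (0.08).

How high is the pass between the two ends of the path? The calculation gives a 17.8 kcal/mol barrier in electronic energy above the complex of the two partners at B3LYP-D3(BJ)/def2-SVP in the gas phase. The second figure for the same climb is a 21.1 kcal/mol barrier in electronic energy above the complex of the two partners at ωB97M-V/def2-TZVP//B3LYP-D3(BJ)/def2-SVP in the gas phase.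

Where on the path does the transition state lie? The transition state lies at 26% of the stretch of the path in which the bonds change, and judged by how far the bond changes have come, the transition state is early.

How many stages does the path have? In the calculation, the path has a single stage.

Do the two new bonds change together or one after the other? At the transition state, S8-C3 and C2-C7 are about equally far along. Across the stretch, S8-C3 is half changed at 48% of the stretch of the path in which the bonds change, and C2-C7 is half changed at 50% of that stretch.

Now look once more at the same four atoms, C2, C7, S8 and C3. 51% into the stretch of the path in which the bonds change, the electronic energy at B3LYP-D3(BJ)/def2-SVP in the gas phase stands at 5.8 kcal/mol above the complex of the two partners; C2-C7 is 2.07 Å long (bond order 0.63), S8-C3 is 2.36 Å long (0.65).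

The point at 51% of that stretch is not the path's end: its energy stands 76.1 kcal/mol above the minimum at the product end of the path. Across the whole step, the calculation puts a reaction energy of -70.3 kcal/mol in electronic energy between the minima at the two ends of the path at B3LYP-D3(BJ)/def2-SVP in the gas phase.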